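A: How far does the barrier of this step differ from one level of theory to the next?

B: Let us begin with the drawing, and read it slowly: `C[N+:8](=[CH2:4])[C-:7](C#N)[C:2](C1CC1)=[O:9]>>C[N:8]1[CH2:4][O:9][C:2](C2CC2)=[C:7]1C#N`. C4 is a methylene end, double-bonded to N8, and N8 carries a methyl group and the formal plus charge. Next to N8 stands C7, with the formal minus charge and the cyano group. Next to C7 stands C2, which bears the cyclopropyl ring and is double-bonded to O9. Now look at the right-hand side. C4-O9 is the one new bond. In the product, N8, C4, O9, C2 and C7 make up a five-membered ring. As drawn, N8-C4 drops to a single bond, C2-O9 drops to a single bond, and C7-C2 rises to a double bond. As drawn, from left to right, this step is a ring closure of an acyl azomethine ylide to a 4-oxazoline.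

The saddle point and the minima on both sides were optimised at B3LYP-D3(BJ)/def2-SVP. Every other level you will meet here is a single point on those geometries. So there are three things to ask. How high is the saddle point at the level of the optimisation? Where do the two sides stand relative to each other? And how far do these numbers differ at the other levels?

One convention comes before any number: unless something else is named, an energy here is an electronic energy at B3LYP-D3(BJ)/def2-SVP in the gas phase, and a barrier is counted from the reactant at its lowest located minimum. For the step at hand, the calculation finds a barrier of 10.0 kcal/mol in electronic energy above the reactant at its lowest located minimum at B3LYP-D3(BJ)/def2-SVP in the gas phase. The two sides are separated by a reaction energy of -1.5 kcal/mol in electronic energy between the separate, relaxed molecules of the two sides at B3LYP-D3(BJ)/def2-SVP in the gas phase.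

Now take the single points in turn, starting with B3LYP/6-31G(d). Here the step has a barrier of 8.9 kcal/mol in electronic energy above the reactant at its lowest located minimum at B3LYP/6-31G(d)//B3LYP-D3(BJ)/def2-SVP in the gas phase. The two sides come to a reaction energy of -3.8 kcal/mol in electronic energy between the separate, relaxed molecules of the two sides at B3LYP/6-31G(d)//B3LYP-D3(BJ)/def2-SVP in the gas phase. As for the shift, in electronic energy in the gas phase, the change from B3LYP-D3(BJ)/def2-SVP to B3LYP/6-31G(d)//B3LYP-D3(BJ)/def2-SVP lowers the barrier, counted from the reactant at its lowest located minimum, by 1.1 kcal/mol.

Next comes another functional, on the basis set of the optimisation. On those same geometries the step has a barrier of 8.9 kcal/mol in electronic energy above the reactant at its lowest located minimum at PBE0-D3(BJ)/def2-SVP//B3LYP-D3(BJ)/def2-SVP in the gas phase. For the two sides, the calculation yields a reaction energy of -5.7 kcal/mol in electronic energy between the separate, relaxed molecules of the two sides at PBE0-D3(BJ)/def2-SVP//B3LYP-D3(BJ)/def2-SVP in the gas phase. The shift is plain to state: in electronic energy in the gas phase, the change from B3LYP-D3(BJ)/def2-SVP to PBE0-D3(BJ)/def2-SVP//B3LYP-D3(BJ)/def2-SVP lowers the barrier, counted from the reactant at its lowest located minimum, by 1.1 kcal/mol.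

A third functional, again on that basis set, is the next one to try. The computed value for the step is a barrier of 9.0 kcal/mol in electronic energy above the reactant at its lowest located minimum at ωB97X-D/def2-SVP//B3LYP-D3(BJ)/def2-SVP in the gas phase. Beside it stands a reaction energy of -6.6 kcal/mol in electronic energy between the separate, relaxed molecules of the two sides at ωB97X-D/def2-SVP//B3LYP-D3(BJ)/def2-SVP in the gas phase. For this shift, in electronic energy in the gas phase, the change from B3LYP-D3(BJ)/def2-SVP to ωB97X-D/def2-SVP//B3LYP-D3(BJ)/def2-SVP moves the barrier, counted from the reactant at its lowest located minimum, by 1.0 kcal/mol, which counts as about the same.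

The last level keeps that third functional and changes the basis set. There the step shows a barrier of 8.9 kcal/mol in electronic energy above the reactant at its lowest located minimum at ωB97X-D/def2-TZVP//B3LYP-D3(BJ)/def2-SVP in the gas phase. The two sides show a reaction energy of -6.5 kcal/mol in electronic energy between the separate, relaxed molecules of the two sides at ωB97X-D/def2-TZVP//B3LYP-D3(BJ)/def2-SVP in the gas phase. And for the final shift, in electronic energy in the gas phase, the change from B3LYP-D3(BJ)/def2-SVP to ωB97X-D/def2-TZVP//B3LYP-D3(BJ)/def2-SVP lowers the barrier, counted from the reactant at its lowest located minimum, by 1.1 kcal/mol.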